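In the reactant `C=C[CH2:2][NH:1][CH:3](O)[CH2:6]C`, C3 carries a hydroxyl group, one hydrogen, the nitrogen N1 and an ethyl group attached through its methylene carbon C6. N1 bears one hydrogen and links C3 to C2, a methylene carbon with a vinyl group on its other side; H2 is one of the two hydrogens on C2. The step as drawn is `C=C[CH2:2][NH:1][CH:3](O)[CH2:6]C>>C=C/[CH:2]=[NH+:1]\[CH-:3]O.C[CH3:6]`. Steps of two public data sets, computed anew, with the same pattern of forming, breaking and order-changing bonds between the same elements make up its class. The reactant is an open chain, and neither side of the arrow shows a ring. Beside its bond to C3, C6 carries a methyl group and two hydrogens. Two bonds break and one forms. C3-C6 breaks, and the ethyl group separates from C3. C2-H2 breaks, and C2 keeps its vinyl group, its second hydrogen and its bond to N1. C6-H2 forms, so H2 passes from C2 to C6 and one reactant molecule gives two product molecules. C3-N1 is drawn as a single bond on both sides of the arrow. The hydroxyl group on C3, the hydrogen on N1 and the vinyl group stand in the products as they stand in the reactant. One product is ethane, `C[CH3:6]`, in which C6 bears three hydrogens and a methyl group. The other is `C=C/[CH:2]=[NH+:1]\[CH-:3]O`, in which the new double bond joins C2 to N1, N1 has a formal positive charge and C3 has a formal negative charge. These two charges cancel, and this product is neutral overall. Geometries from B3LYP-D3(BJ)/def2-SVP; on them electronic energies in the gas phase, barriers from the minimum at the reactant end of the path. This step's barrier reads 77.6 kcal/mol at B3LYP/def2-SVP and 77.2 kcal/mol at B3LYP-D3(BJ)/def2-SVP, a move by -0.4 kcal/mol. Among the 79 steps of its class computed alike the median move is -0.2 kcal/mol; between -0.6 kcal/mol and +0.7 kcal/mol lie eight of ten: this step lies inside that span. A small median move, -0.2 kcal/mol: what counts on a next step of this class computed alike is the allowance, 0.9 kcal/mol around the barrier at B3LYP/def2-SVP with the median added: it held in eight of ten or more of these steps. For this step the sum is 77.4 kcal/mol and the barrier at B3LYP-D3(BJ)/def2-SVP 77.2 kcal/mol: 0.2 kcal/mol apart, within the allowance; taken as it is, the barrier at B3LYP/def2-SVP misses that at B3LYP-D3(BJ)/def2-SVP by 0.4 kcal/mol; this step is itself among the 79 steps counted. B3LYP-D3(BJ)/def2-SVP puts this step's barrier too low: on the same geometries ωB97M-V/def2-TZVP gives 85.7 kcal/mol.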